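Notes for later. Start at the reactant end of the path, where no bond has started to change yet. The reaction as drawn: `C[C:9]#[N+:1][CH2-:6].C[Si](C)(C)[C:7]#[CH:4]>>C[Si](C)(C)[C:7]1=[CH:4][CH2:6][N:1]=[C:9]1C`. The step drawn here, read from left to right, is a 1,3-dipolar cycloaddition of a nitrile ylide to an alkyne.

Left side, one partner: C9 carries a methyl group and has a triple bond to N1, N1 carries the positive formal charge, and C6 is the methylene end, bonded to N1 and carrying the negative formal charge. So C9 and C6 are the two ends of the three-atom chain C9, N1, C6. Other partner: C7 carries the trimethylsilyl group, C4 carries the terminal hydrogen, and C7-C4 is a triple bond. Neither partner holds a ring.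

Right side: the product contains a five-membered ring and has no formal charges. Walking round it from N1 gives C9, C7, C4, C6 and back to N1. Two bonds form, C9-C7 and C6-C4. Each of them joins an end of the chain to an alkyne carbon, and neither touches N1. The silyl-bearing carbon C7 ends up next to the methyl-bearing carbon C9, and C4 ends up next to C6. C7-C4 and C9-N1 are drawn as double bonds on this side. C6-N1 is drawn as a single bond on both sides. The methyl group stays on C9, the silyl group stays on C7, C4 keeps its hydrogen and C6 keeps its two hydrogens.

Two conventions for all that comes. Here the level is B3LYP-D3(BJ)/def2-SVP in the gas phase, energies are told in electronic energy and a barrier is measured from the complex of the two partners, save where something else is named. Bond orders are Wiberg bond orders in the IAO basis.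

Now the path itself. Look at C9-C7 and C6-C4: the point at 3% of the stretch of the path in which the bonds change has an electronic energy at B3LYP-D3(BJ)/def2-SVP in the gas phase of 4.6 kcal/mol above the complex of the two partners, with 2.82 Å for C9-C7 (bond order 0.06), 2.77 Å for C6-C4 (0.07).

Where does the transition state lie? The transition state is reached at 28% of the stretch of the path in which the bonds change. How far have the two forming bonds come there? The two forming bonds have made 20% of their change in bond order at the transition state, on average: by that measure (under 40% early, over 60% late) it is early; where it lies on the way, in per cent of the stretch, is another measure. How high is it? In the calculation the climb comes out as an 8.2 kcal/mol barrier above the complex of the two partners, in electronic energy at B3LYP-D3(BJ)/def2-SVP in the gas phase. Right beside it stands a 9.2 kcal/mol barrier above the complex of the two partners, in electronic energy at ωB97M-V/def2-TZVP//B3LYP-D3(BJ)/def2-SVP in the gas phase. The path runs in one stage.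

Back to C9-C7 and C6-C4: the point at 51% of the stretch of the path in which the bonds change has an electronic energy at B3LYP-D3(BJ)/def2-SVP in the gas phase of 3.1 kcal/mol below the complex of the two partners, with 2.41 Å for C9-C7 (bond order 0.47), 1.93 Å for C6-C4 (0.67). From the point at 51% of that stretch the energy has 79.1 kcal/mol yet to fall to the minimum at the product end of the path. The calculation gives a reaction energy that comes to -82.2 kcal/mol between the minima at the two ends of the path, in electronic energy at B3LYP-D3(BJ)/def2-SVP in the gas phase.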